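`[CuH:4]<-1(<-[C]2N(CCN2c2c(cc(cc2C)C)C)c2c(cc(cc2C)C)C)<-[CH:2](=[CH2:1]1)CN(C(=O)CBr)CC=C>>[Cu:4]([CH2:1][CH2:2]CN(C(CBr)=O)CC=C)<-[C]1N(CCN1c1c(cc(C)cc1C)C)c1c(cc(C)cc1C)C`

By the drawing, C2-H4 forms, and Cu4-H4 and Cu4-C2 break. The step is the shift of a hydride from copper to the inner carbon of a bound alkene. At the start Cu4 holds a dimesityl imidazolidinylidene carbene. Cu4 also bears H4 and holds C1 and C2 side-on, and the carbene carbon stays on the metal from start to end. The alkene is the end of an allyl group on an amide nitrogen. That nitrogen also carries a free allyl group and a bromoacetyl group, and neither of them takes part in the bond changes as drawn. In the second minimum, C1 is held by Cu4 alone through a single bond, while C2 has become a saturated carbon bearing the former H4.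

The drawing leaves two questions open. Which carbon of the alkene takes the hydride? The direction of addition was set by the drawing and not chosen by the calculation, and the direction that puts Cu4 on C2 is not told here. Does the hydride reach another group of the molecule before this alkene? Whether the hydride would take another group of the molecule first was not examined.

Behind both energies and geometries stands a neural network potential named OrbMol v2; the potential was trained to reproduce ωB97M-V/def2-TZVPD, and geometries and energies carry a correction from a small network, which learned at that level from related steps but from none that leave copper on the end carbon. The complex was computed as a singlet at all three points.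

The shape is followed first at the atoms around the metal. Cu4-H4 passes from 1.56 Å in the first minimum to 1.62 Å in the transition state, and Cu4-C2 passes from 2.03 Å in the first minimum to 2.04 Å at the saddle point. C2-H4 stands at 1.58 Å at the saddle point. At this point H4 is attached to both Cu4 and C2 in the drawn sense of a bond in transit, between the metal hydride of the start and the alkyl group of the end. In the first minimum C2-C1 is 1.38 Å, at the transition state 1.45 Å. No bond lengths are quoted for the end, as too few were checked.

Energies are gas-phase electronic energy, measured from the first minimum. From the first minimum, the step requires a climb of 14.4 kcal/mol to the saddle point. The barrier rests on one starting conformer. The end lies 17.9 kcal/mol below the start, and the reverse step from the second minimum requires a return barrier of 32.3 kcal/mol. The electronic energies hold no zero-point energy, while a hydrogen moves in this step.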